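The bonds to be made and broken can be read from the labelled reaction `Cc1cc(F)c[n:4]c1.Clc1ccc([C:2](=[O:9])[O:8][OH:1])cc1>>Cc1cc(F)c[n+:4]([O-:1])c1.Clc1ccc([C:2]([OH:9])=[O:8])cc1`: N4-O1 and H1-O9 form, while O1-H1 and O1-O8 break. The step drawn here, read from left to right, is an oxidation of a pyridine at nitrogen to its N-oxide by a peracid.

On the left, N4 is the ring nitrogen of `Cc1c[n:4]cc(F)c1`, a six-membered ring with a fluorine atom and a methyl group on carbons that are not bonded to N4. In the peracid `[O:9]=[C:2]([O:8][OH:1])c1ccc(Cl)cc1`, O1 is the terminal oxygen: it carries H1 and is bonded to O8. O8 is joined to C2, which also bears the carbonyl oxygen O9 and the ring with the chlorine atom. On the right, N4 carries a formal positive charge and O1 a formal negative charge in `Cc1cc(F)c[n+:4]([O-:1])c1`, and the former H1 stands on O9 in `[O:8]=[C:2]([OH:9])c1ccc(Cl)cc1`. In the acid fragment, C2-O9 drops to a single bond and O8-C2 rises to a double bond.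

The saddle point of this step and the minima on both sides were optimised at B3LYP-D3(BJ)/def2-SVP. The levels B3LYP/def2-SVP and M06-2X/6-31G(d) enter as single points on those same structures. How high is the barrier at the level of the optimisation? What does each single point give for this saddle point? And how large is the shift at each of them?

For the energies, unless the sentence names something else, read every energy as electronic energy at B3LYP-D3(BJ)/def2-SVP in the gas phase and every barrier as measured from the separated molecules. The calculation finds a barrier that comes to 11.3 kcal/mol above the separated molecules, in electronic energy at B3LYP-D3(BJ)/def2-SVP in the gas phase. The single point that comes next in the sequence yields a barrier that comes to 13.9 kcal/mol above the separated molecules, in electronic energy at B3LYP/def2-SVP//B3LYP-D3(BJ)/def2-SVP in the gas phase. The remaining level gives a barrier that comes to 23.4 kcal/mol above the separated molecules, in electronic energy at M06-2X/6-31G(d)//B3LYP-D3(BJ)/def2-SVP in the gas phase.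

Now the reaction energies, in the same sequence of levels. For the step as a whole, the optimisation level has a reaction energy that comes to -26.0 kcal/mol between the separate, relaxed molecules of the two sides, in electronic energy at B3LYP-D3(BJ)/def2-SVP in the gas phase. The next single point arrives at a reaction energy that comes to -25.7 kcal/mol between the separate, relaxed molecules of the two sides, in electronic energy at B3LYP/def2-SVP//B3LYP-D3(BJ)/def2-SVP in the gas phase. The remaining one gives a reaction energy that comes to -21.9 kcal/mol between the separate, relaxed molecules of the two sides, in electronic energy at M06-2X/6-31G(d)//B3LYP-D3(BJ)/def2-SVP in the gas phase.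

That leaves the shifts of the barrier, taken one single point at a time. Set against B3LYP-D3(BJ)/def2-SVP, B3LYP/def2-SVP//B3LYP-D3(BJ)/def2-SVP raises the barrier, counted from the separated molecules, by 2.6 kcal/mol; both barriers are in electronic energy in the gas phase. Then, for the remaining level, set against B3LYP-D3(BJ)/def2-SVP, M06-2X/6-31G(d)//B3LYP-D3(BJ)/def2-SVP raises the barrier, counted from the separated molecules, by 12.1 kcal/mol; both barriers are in electronic energy in the gas phase.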